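`COC(=O)c1ccc(S[C:4]([O:6][CH2:8][CH:2]=[CH2:5])=[S:3])cc1`

What does this step do to its atoms, and what reaction energy goes with it?

Start with the ring of six reacting atoms, which runs S3, C4, O6, C8, C2, C5 and back to S3 in the reaction as drawn: `COC(=O)c1ccc(S[C:4]([O:6][CH2:8][CH:2]=[CH2:5])=[S:3])cc1>>COC(=O)c1ccc(S[C:4](=[O:6])[S:3][CH2:5][CH:2]=[CH2:8])cc1`.

The step drawn here, read from left to right, is a [3,3] rearrangement of an O-allylic thiono compound to the S-allylic thiolo compound, drawn as one step.

On the left stands the reactant, `[CH2:5]=[CH:2][CH2:8][O:6][C:4](=[S:3])Sc1ccc(C(=O)OC)cc1`. Its C4 is a thiocarbonyl carbon, doubly bonded to S3 and singly bonded to O6, and O6 carries an allyl group: C8 is the methylene carbon on oxygen, C2 the inner alkene carbon and C5 the terminal alkene carbon. The allyl group has no substituent beyond its hydrogens, with two on C8, one on C2 and two on C5. Outside the ring, C4 carries a second sulfur atom, which bears a benzene ring, and para to that sulfur the benzene ring has a methyl ester group.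

On the right stands the product, `[CH2:8]=[CH:2][CH2:5][S:3][C:4](=[O:6])Sc1ccc(C(=O)OC)cc1`, an isomer of the reactant whose allyl group stands on sulfur and whose C4 is a carbonyl carbon. One sigma bond is new: S3-C5 forms. One sigma bond is gone: O6-C8 breaks. At the carbon of the ring's heteroatoms, C4-O6 rises to a double bond and S3-C4 drops to a single bond. Along the three-carbon chain, C8-C2 rises to a double bond and C2-C5 drops to a single bond.

Everything here is at B3LYP-D3(BJ)/def2-SVP in the gas phase, the geometries and harmonic frequencies too; the class is one in which one molecule becomes another; the two reaction energies told here are taken between the reactant and the product, each at its lowest located minimum, as the product side's energy less the reactant side's. For this step the calculation gives a reaction energy of -12.4 kcal/mol in electronic energy and of -13.1 kcal/mol with zero-point energy: its correction is -0.7 kcal/mol. Zero-point energy is what vibrations hold even at absolute zero; the number of molecules stays the same, so no free motion is traded for vibration: the correction comes from vibrations that have grown stiffer or softer. Whatever the class, over 14,077 computed steps in which one molecule becomes another, the largest with 26 non-hydrogen atoms, the corrections have their median at 0.0 kcal/mol; -0.9 kcal/mol to +1.8 kcal/mol holds four in five; for a step whose class is not counted, that gives: the electronic reaction energy as it stands, margin 1.8 kcal/mol. Set apart as this class, 344 counted steps show a median correction of -0.8 kcal/mol, with -1.0 kcal/mol to -0.7 kcal/mol for four in five; this step's own correction lies at the upper end of that range. With the class known, take 0.8 kcal/mol off a further step's electronic reaction energy to get the one with zero-point energy, with a margin of 0.2 kcal/mol (how far that range reaches from its median); a margin here is on the correction alone, not on the reaction energy's own accuracy. Worked on this step, the rule by the count of molecules keeps -12.4 kcal/mol; computed: -13.1 kcal/mol; 0.7 kcal/mol apart, inside the count's margin of 1.8 kcal/mol. With the class's median instead, -12.4 kcal/mol less 0.8 kcal/mol makes -13.2 kcal/mol, 0.1 kcal/mol away from the computed -13.1 kcal/mol, inside the class's margin of 0.2 kcal/mol; on this step the class's rule is the closer of the two.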